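The forecaster thought of a ring on first seeing the two structures. The reaction as drawn is `C[C:5](=O)[OH:6].C[CH:7]=[C:9](O)O>>C[C:5](=O)[C:9](O)(O)[C@@H:7](C)[OH:6]`. Partner A is `C[C:5](=O)[OH:6]`, which bears C5 and O6, and partner B is `C[CH:7]=[C:9](O)O`, which bears C7 and C9. Two bonds form, C5-C9 and O6-C7, while C5-O6 breaks and C9-C7 drops to a single bond. In the product C5 still carries its methyl group and its carbonyl oxygen, C7 carries a methyl group, and C9 carries two hydroxyl groups.

How hard should this exchange be? The forecaster reasoned that one cyclic transition state over C5, O6, C7 and C9 would be intrinsically unfavourable. It argued that such a four-membered arrangement would also be unfavourable for its orbitals. The forecaster judged C9 to be the electron-poor end of the double bond. It reasoned that this end would be asked to bond to an electrophilic carbon at C5, which it called a mismatch of polarity. The hydroxyl groups on C9 and the methyl group on C7 should do little to relieve this. The forecaster concluded that all of these faults would weigh on the barrier.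

What should the saddle point look like? The forecaster assumed that all the partial bonds would be roughly equally far along there. It reasoned that C5 would keep its carbonyl oxygen, and that C5-O6 should be stretched well beyond a normal carbon-oxygen single bond without being severed. O6-C7 should be somewhat longer than that, since bond formation at the methyl-bearing C7 should trail slightly. The forecaster expected a roughly thermoneutral or mildly endothermic step, on the mistaken premise that a strong carbonyl bond of the acid would give way to a tetrahedral diol carbon, when in fact that carbonyl survives and the diol carbon, C9, comes from the alkene. It concluded that the transition state should sit centrally, neither clearly early nor clearly late.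

How high is the climb in the calculation? Barriers are counted from the separated molecules; unless something else is named they are given in electronic energy, in the gas phase, at M06-2X/def2-TZVP//B3LYP-D3(BJ)/def2-SVP. The partners must be bent into shape and then interact, and the 35.1 kcal/mol of electronic energy to distort partner A, the 25.1 kcal/mol of electronic energy to distort partner B and the electronic interaction energy of -9.4 kcal/mol between them add up to the barrier of 50.8 kcal/mol in electronic energy above the separated molecules at B3LYP-D3(BJ)/def2-SVP in the gas phase. For the step itself, the calculation arrives at a barrier of 58.3 kcal/mol in electronic energy above the separated molecules at M06-2X/def2-TZVP//B3LYP-D3(BJ)/def2-SVP in the gas phase. The blind forecast of 48.0 kcal/mol for the barrier in electronic energy above the separated molecules at M06-2X/def2-TZVP//B3LYP-D3(BJ)/def2-SVP in the gas phase came out 10.3 kcal/mol too low.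

What kind of point has been found, and how long are its bonds? The optimised structure has a single imaginary frequency of 655i cm-1. The bond that breaks starts as a C5-O6 distance of 1.34 Å at the reactant end of the path and stands at a C5-O6 distance of 1.55 Å at the transition state. The forecast of 1.95 Å for C5-O6 came out 0.40 Å too long.

The new bond to oxygen closes the path as an O6-C7 distance of 1.42 Å at the product end of the path, and the saddle point has an O6-C7 distance of 2.05 Å at the transition state. The forecast of 2.05 Å for O6-C7 came out exactly right, which counts as a hit.

Between the two partners, the new carbon-carbon link has a C5-C9 distance of 1.80 Å, and the path ends with a C5-C9 distance of 1.56 Å at the product end of the path.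

How does electron density move between the partners? Bond orders are Wiberg bond orders in the IAO basis and charges are IAO charges, at B3LYP-D3(BJ)/def2-SVP. Among the frontier orbitals, the gap from the HOMO of partner B to the LUMO of partner A at B3LYP-D3(BJ)/def2-SVP, 5.7 eV, is smaller than the gap from the HOMO of partner A to the LUMO of partner B at B3LYP-D3(BJ)/def2-SVP, 8.5 eV. At the saddle point, partner B has given up 0.31 e of charge at the transition state, and partner A has taken up 0.31 e of charge at the transition state.

How far has each bond come? The saddle point carries a C5-C9 bond order of 0.56 at the transition state, an O6-C7 bond order of 0.28 and a C5-O6 bond order of 0.71. C5-C9 has made 63% of its change in bond order, while O6-C7 has made 29% of its change in bond order. In the same structure, C5-O6 has made 38% of its change in bond order. The partial bonds are thus less evenly advanced than the forecaster assumed, with C5-C9 ahead of the others. Along the path C5-C9 changes before O6-C7, and along the path O6-C7 and C5-O6 change together. The three forming and breaking bonds have made 43% of their change in bond order on average at the transition state. The blind forecast that the transition state would be central holds: the saddle point is central.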